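Three bonds have to change in `C[C:2](=O)[O:9][N-:4][C:3](=[O:1])[C:5](C)(C)c1ccncc1>>C[C:2](=O)[O-:9].C[C:5](C)(c1ccncc1)[N:4]=[C:3]=[O:1]`: C5-N4 forms, C5-C3 breaks and N4-O9 breaks. The carbon C5, which bears two methyl groups and a pyridine ring, moves from C3 to N4, and O9 leaves N4 with the acetyl group. C3-N4 rises to a double bond, and C3 stands between N4 and O1 in the product. In the reactant the negative charge stands on N4; in the products it stands on O9. As drawn, from left to right, this step is a Lossen rearrangement of an O-acyl hydroxamate anion to an isocyanate and a carboxylate ion.

The step has a saddle point, and the word barrier covers several numbers for it, all of them correct. How high does that saddle point stand above the reactant? Which kind of energy, which level and which medium belong to the figure? How far do the figures move when each of these settings is changed?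

As the reference for what follows, the level is ωB97M-V/def2-TZVP//B3LYP-D3(BJ)/ma-def2-SVP (with p functions on hydrogen) in a conductor-like polarizable continuum model of water, the energies are given in electronic energy and a barrier is counted from the reactant at its lowest located minimum, unless something else is named; the geometries were optimised in that medium too. The calculation places the saddle point at a barrier of 31.4 kcal/mol at ωB97M-V/def2-TZVP//B3LYP-D3(BJ)/ma-def2-SVP (with p functions on hydrogen) in a conductor-like polarizable continuum model of water, in electronic energy, above the reactant at its lowest located minimum.

This bare electronic figure is the starting point for a walk through the kinds of energy, with the structures left untouched. With zero-point energy included, the step has a barrier of 28.6 kcal/mol at ωB97M-V/def2-TZVP//B3LYP-D3(BJ)/ma-def2-SVP (with p functions on hydrogen) in a conductor-like polarizable continuum model of water, in electronic energy with zero-point energy, above the reactant at its lowest located minimum. Enthalpy is the next kind, and it gives a barrier of 29.3 kcal/mol at ωB97M-V/def2-TZVP//B3LYP-D3(BJ)/ma-def2-SVP (with p functions on hydrogen) in a conductor-like polarizable continuum model of water, in enthalpy, above the reactant at its lowest located minimum. The harmonic treatment of free energy then yields a barrier of 26.5 kcal/mol at ωB97M-V/def2-TZVP//B3LYP-D3(BJ)/ma-def2-SVP (with p functions on hydrogen) in a conductor-like polarizable continuum model of water, in free energy (harmonic, 1 atm), above the reactant at its lowest located minimum.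

The soft vibrations call for a treatment of their own. The treatment of low modes after Grimme gives each vibration an entropy between that of a harmonic oscillator and that of a free rotor, the closer to the rotor the softer the vibration, while zero-point energy and enthalpy stay harmonic. With that treatment, the calculation arrives at a barrier of 27.5 kcal/mol at ωB97M-V/def2-TZVP//B3LYP-D3(BJ)/ma-def2-SVP (with p functions on hydrogen) in a conductor-like polarizable continuum model of water, in free energy (low modes after Grimme, 1 atm), above the reactant at its lowest located minimum.

The standard state is the remaining choice among the kinds of energy. On the molar standard state, the harmonic treatment yields a barrier of 26.5 kcal/mol at ωB97M-V/def2-TZVP//B3LYP-D3(BJ)/ma-def2-SVP (with p functions on hydrogen) in a conductor-like polarizable continuum model of water, in free energy (harmonic, 1 M), above the reactant at its lowest located minimum. The low-mode treatment on that standard state yields a barrier of 27.5 kcal/mol at ωB97M-V/def2-TZVP//B3LYP-D3(BJ)/ma-def2-SVP (with p functions on hydrogen) in a conductor-like polarizable continuum model of water, in free energy (low modes after Grimme, 1 M), above the reactant at its lowest located minimum.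

The structures now stay as they are, and only the level of the energy changes. In the calculation, on the geometries optimised at B3LYP-D3(BJ)/ma-def2-SVP (with p functions on hydrogen), the saddle point's and those of the minima on both sides, the barrier in electronic energy above the reactant at its lowest located minimum in a conductor-like polarizable continuum model of water comes to 25.8 kcal/mol at B3LYP-D3(BJ)/ma-def2-SVP (with p functions on hydrogen), 22.7 kcal/mol at B3LYP-D3(BJ)/def2-TZVP, 28.4 kcal/mol at PBE0-D3(BJ)/def2-TZVP, 30.6 kcal/mol at ωB97X-D/def2-TZVP and 31.4 kcal/mol at ωB97M-V/def2-TZVP.

The medium is the last setting to vary. As computed, the barrier, counted from the reactant at its lowest located minimum, falls by 2.9 kcal/mol on the way from the gas phase into a conductor-like polarizable continuum model of dichloromethane, at B3LYP-D3(BJ)/ma-def2-SVP (with p functions on hydrogen), both on the geometries optimised in a conductor-like polarizable continuum model of water, in electronic energy. Next, the barrier, counted from the reactant at its lowest located minimum, falls by 3.4 kcal/mol on the way from the gas phase into a conductor-like polarizable continuum model of acetonitrile, at B3LYP-D3(BJ)/ma-def2-SVP (with p functions on hydrogen), both on the geometries optimised in a conductor-like polarizable continuum model of water, in electronic energy. Lastly, the barrier, counted from the reactant at its lowest located minimum, falls by 3.5 kcal/mol on the way from the gas phase into a conductor-like polarizable continuum model of water, at B3LYP-D3(BJ)/ma-def2-SVP (with p functions on hydrogen), both on the geometries optimised in a conductor-like polarizable continuum model of water, in electronic energy.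

There remains the question of where the step leads. The path ends with a reaction energy of -35.9 kcal/mol at B3LYP-D3(BJ)/ma-def2-SVP (with p functions on hydrogen) in a conductor-like polarizable continuum model of water, in electronic energy, between the minima at the two ends of the path. The calculation also finds a reaction energy of -30.9 kcal/mol at ωB97M-V/def2-TZVP//B3LYP-D3(BJ)/ma-def2-SVP (with p functions on hydrogen) in a conductor-like polarizable continuum model of water, in electronic energy, between the minima at the two ends of the path.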